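Two groups react in `[CH3:1][OH:7].CC(C)O[C@@H](C)[CH:4]=[O:9]>>[CH2:1]=[O:7].CC(C)O[C@@H](C)[CH2:4][OH:9]`: the hydroxyl group on C1 and the aldehyde group at C4. The step drawn here, read from left to right, is an uncatalysed transfer of two hydrogens from an alcohol to a carbonyl group. The alcohol is methanol: C1 carries three hydrogens, H1 among them, and its oxygen O7 carries H7. The carbonyl partner is an aldehyde: C4 carries one hydrogen and a double bond to O9, and the carbon next to C4 is a stereocentre bearing a methyl group, a hydrogen and an isopropoxy group. The ether oxygen of that group stands two bonds from C4. H1 passes from carbon to carbon: the C1-H1 bond breaks and the H1-C4 bond forms. H7 passes from oxygen to oxygen: the O7-H7 bond breaks and the H7-O9 bond forms. C1-O7 rises to a double bond and C4-O9 drops to a single bond. New on the right are formaldehyde, with two hydrogens on C1, and a primary alcohol, with two hydrogens on C4 and the former H7 on O9. In this class two molecules meet at the saddle point; level, geometries and harmonic frequencies: B3LYP-D3(BJ)/def2-SVP, gas phase; both barriers count from the separated molecules. At absolute zero the vibrations still hold energy, the zero-point energy; its change up to the saddle point corrects the electronic barrier. This step has an electronic barrier of 19.6 kcal/mol; with zero-point energy it stands at 17.6 kcal/mol: a correction of -2.0 kcal/mol. In the 131 steps counted for this class the median correction is -2.4 kcal/mol, four in five from -2.9 kcal/mol to -2.0 kcal/mol; this step's correction lies at the upper end of that range. For a further step of the class: its electronic barrier less 2.4 kcal/mol, margin 0.5 kcal/mol: enough in at least four of five counted steps. What the median correction gives here, 17.2 kcal/mol, misses the computed 17.6 kcal/mol by 0.4 kcal/mol: inside the margin. This step's electronic barrier is better taken from ωB97M-V/def2-TZVP, which on the same geometries gives 28.9 kcal/mol.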